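`COB(OC)[C@@H]1C[C@@:8]2(C)[N:6]=[N:2][C@@H:1]1[N:3]=[N:5]2`

The bridgehead C8 carries a methyl group and is joined to a methylene carbon. The bridgehead C1 carries one hydrogen and is joined to the carbon that bears the dimethoxyboryl group. Two nitrogen-nitrogen double bonds, N3-N5 and N2-N6, span these same two bridgeheads. The step as drawn is `COB(OC)[C@@H]1C[C@@:8]2(C)[N:6]=[N:2][C@@H:1]1[N:3]=[N:5]2>>COB(OC)[C@@H]1C[C:8](C)=[N:6][N:2]=[CH:1]1.[N:3]#[N:5]`. The step drawn here, read from left to right, is a retro-Diels-Alder loss of dinitrogen from the bicyclic adduct of an azine and an alkene. C8-N5 and N3-C1 break, and N3 and N5 leave as dinitrogen. C8-N6 and C1-N2 rise to double bonds, and N2-N6 drops to a single bond.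

The forecaster reasoned that the breaking carbon-nitrogen bonds would be weak because the departing unit would become strongly bound dinitrogen. The forecaster reasoned that the methyl group on C8 would stabilize the developing double bond to N6. The forecaster judged that the barrier would lie toward the low end for azo extrusions. The forecaster argued that the release of the compressed cage and the new nitrogen-nitrogen triple bond would make the reaction exothermic.

The first question is the height of the climb. What follows is electronic energy at ωB97M-V/def2-TZVP on geometries from B3LYP-D3(BJ)/def2-SVP in the gas phase, with each barrier counted from the reactant at its lowest located minimum, wherever nothing else is named. The calculation arrives at a barrier that comes to 13.2 kcal/mol in electronic energy above the reactant at its lowest located minimum at ωB97M-V/def2-TZVP//B3LYP-D3(BJ)/def2-SVP in the gas phase. The blind forecast of 17.0 kcal/mol for the barrier in electronic energy above the reactant at its lowest located minimum at ωB97M-V/def2-TZVP//B3LYP-D3(BJ)/def2-SVP in the gas phase came out 3.8 kcal/mol too high.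

The vibrational zero point is the first addition, and with it the saddle point stands at a barrier that comes to 11.2 kcal/mol in electronic energy with zero-point energy above the reactant at its lowest located minimum at ωB97M-V/def2-TZVP//B3LYP-D3(BJ)/def2-SVP in the gas phase. Enthalpy comes next, with a barrier that comes to 11.6 kcal/mol in enthalpy above the reactant at its lowest located minimum at ωB97M-V/def2-TZVP//B3LYP-D3(BJ)/def2-SVP in the gas phase. Harmonic free energy brings a barrier that comes to 10.8 kcal/mol in free energy (harmonic, 1 atm) above the reactant at its lowest located minimum at ωB97M-V/def2-TZVP//B3LYP-D3(BJ)/def2-SVP in the gas phase. A change of standard state brings a barrier that comes to 10.8 kcal/mol in free energy (harmonic, 1 M) above the reactant at its lowest located minimum at ωB97M-V/def2-TZVP//B3LYP-D3(BJ)/def2-SVP in the gas phase. The treatment of low modes after Grimme places each vibration's entropy between that of a harmonic oscillator and that of a free rotor, the softer the vibration, the closer to the rotor, while zero-point energy and enthalpy stay harmonic. With that treatment the saddle point stands at a barrier that comes to 10.9 kcal/mol in free energy (low modes after Grimme, 1 atm) above the reactant at its lowest located minimum at ωB97M-V/def2-TZVP//B3LYP-D3(BJ)/def2-SVP in the gas phase. The same treatment on the other standard state gives a barrier that comes to 10.9 kcal/mol in free energy (low modes after Grimme, 1 M) above the reactant at its lowest located minimum at ωB97M-V/def2-TZVP//B3LYP-D3(BJ)/def2-SVP in the gas phase.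

The structures now stay fixed and the method changes. Level after level on the same structures (the saddle point and the minima on both sides, from B3LYP-D3(BJ)/def2-SVP), the barrier in electronic energy above the reactant at its lowest located minimum in the gas phase reads 10.2 kcal/mol at B3LYP-D3(BJ)/def2-SVP, 12.0 kcal/mol at M06-2X/6-311+G(d,p), 14.5 kcal/mol at ωB97X-D/def2-SVP, 13.5 kcal/mol at ωB97X-D/def2-TZVP and 13.2 kcal/mol at ωB97M-V/def2-TZVP. Set against the level of the geometries, going from B3LYP-D3(BJ)/def2-SVP to M06-2X/6-311+G(d,p)//B3LYP-D3(BJ)/def2-SVP, in electronic energy in the gas phase, raises the barrier, counted from the reactant at its lowest located minimum, by 1.8 kcal/mol. In the same comparison, going from B3LYP-D3(BJ)/def2-SVP to ωB97X-D/def2-SVP//B3LYP-D3(BJ)/def2-SVP, in electronic energy in the gas phase, raises the barrier, counted from the reactant at its lowest located minimum, by 4.3 kcal/mol. Likewise, going from B3LYP-D3(BJ)/def2-SVP to ωB97X-D/def2-TZVP//B3LYP-D3(BJ)/def2-SVP, in electronic energy in the gas phase, raises the barrier, counted from the reactant at its lowest located minimum, by 3.3 kcal/mol.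

At B3LYP-D3(BJ)/def2-SVP, in electronic energy, a conductor-like polarizable continuum model of acetonitrile in place of the gas phase moves the barrier, counted from the reactant at its lowest located minimum, by 0.0 kcal/mol: the two values count as about the same. Next, at B3LYP-D3(BJ)/def2-SVP, in electronic energy, the SMD (solvation model based on density) continuum model of acetonitrile in place of the gas phase moves the barrier, counted from the reactant at its lowest located minimum, by 0.2 kcal/mol: the two values count as about the same. For toluene, at B3LYP-D3(BJ)/def2-SVP, in electronic energy, a conductor-like polarizable continuum model of toluene in place of the gas phase moves the barrier, counted from the reactant at its lowest located minimum, by 0.0 kcal/mol: the two values count as about the same. Finally, at B3LYP-D3(BJ)/def2-SVP, in electronic energy, the SMD (solvation model based on density) continuum model of toluene in place of the gas phase moves the barrier, counted from the reactant at its lowest located minimum, by 0.1 kcal/mol: the two values count as about the same.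

The step leads to the ring and free dinitrogen. The path closes with a -40.1 kcal/mol reaction energy in electronic energy between the minima at the two ends of the path at ωB97M-V/def2-TZVP//B3LYP-D3(BJ)/def2-SVP in the gas phase. The geometry's own method shows a -38.5 kcal/mol reaction energy in electronic energy between the minima at the two ends of the path at B3LYP-D3(BJ)/def2-SVP in the gas phase. The separated molecules give a -37.1 kcal/mol reaction energy in electronic energy between the separate, relaxed molecules of the two sides at ωB97M-V/def2-TZVP//B3LYP-D3(BJ)/def2-SVP in the gas phase. The blind forecast of -42.0 kcal/mol for the reaction energy in electronic energy between the separate, relaxed molecules of the two sides at ωB97M-V/def2-TZVP//B3LYP-D3(BJ)/def2-SVP in the gas phase came out 4.9 kcal/mol too low.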